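`N#CC/[CH:4]=[CH:6]/[CH2:1][O:7][CH:3]=[CH2:5]`

Notes to self: C5-C4 has to form and O7-C1 has to break, all within one molecule, with nothing added and nothing lost. The whole change is `N#CC/[CH:4]=[CH:6]/[CH2:1][O:7][CH:3]=[CH2:5]>>N#CC[C@H:4]([CH2:5][CH:3]=[O:7])[CH:6]=[CH2:1]`.

The reactant `[CH2:5]=[CH:3][O:7][CH2:1]/[CH:6]=[CH:4]/CC#N` is an open-chain ether, and O7 has two carbon neighbours. On one side sits C3, which carries one hydrogen and is double-bonded to the methylene carbon C5, so that side is a vinyl group. On the other side sits the methylene carbon C1, joined to C6. C6 carries one hydrogen and is double-bonded to C4, and this double bond is drawn trans. C4 carries one hydrogen and a cyanomethyl group, which is a methylene with the cyano group on it. That cyanomethyl group is the one substituent on the reacting atoms.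

Walking along the chain gives C4, C6, C1, O7, C3, C5, and the new bond closes this path: the reacting atoms form a ring of six atoms, boat-shaped at the transition state. In the same step, the four remaining bonds of the ring change order. C3-O7 rises to a double bond. C1-C6 rises to a double bond. C5-C3 drops to a single bond, and C6-C4 drops to a single bond.

The product `[CH2:1]=[CH:6][C@H:4](CC#N)[CH2:5][CH:3]=[O:7]` is an open-chain aldehyde. O7 is now the carbonyl oxygen, and C3 keeps its hydrogen as the aldehyde carbon. C1 ends up as the terminal methylene of a new vinyl group with C6, while C5 ends up as a methylene inside the chain, bonded in turn to C3. The cyanomethyl group stays on C4, with the cyano group as drawn. C4 is now a stereocentre with four different groups: hydrogen, cyanomethyl, the vinyl group and C5, and it is drawn with one configuration.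

As drawn, this reaction is a Claisen-type [3,3]-sigmatropic rearrangement of an allyl vinyl or allyl aryl ether, sulfide or amine; a card of that class is counted over 54 such reactions that we have computed ourselves, each with a path that joins its two ends; all of them are computed here along the path that passes through a boat-shaped saddle point, start from a 6-substituted allyl vinyl ether, and vary in the (E) group on the end carbon of the allyl part. The level is ωB97M-V/def2-TZVP//B3LYP-D3(BJ)/def2-SVP in the gas phase, the energies are electronic, and a barrier counts from the minimum at the reactant end of the path. The card's barriers have a median of 37.1 kcal/mol; eight of ten lie between 35.6 kcal/mol and 38.0 kcal/mol. The card's test on itself: each member is left out in turn and given the median of the others; the mean absolute error is 0.7 kcal/mol, and 93% of the estimates lie within two kcal/mol. Left out in its turn, this reaction is given 37.1 kcal/mol. Calculated, the barrier is 37.5 kcal/mol. This barrier lies inside the span in which eight of ten of the card's barriers lie. The estimate came out 0.4 kcal/mol too low, a miss about as large as the card's mean error of 0.7 kcal/mol. At the saddle point, for C5-C4 eight of ten of the card's reactions have 2.40 Å to 2.48 Å, the card estimates 2.45 Å, and the calculation gives 2.40 Å; for O7-C1 eight of ten of the card's reactions have 1.98 Å to 2.08 Å, the card estimates 2.03 Å, and the calculation gives 1.97 Å. Judged by how far the bond changes have come, the transition state is central.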